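Let us start with the groups on the reacting atoms, because you can read them straight from the drawing: `c1ccc(C(c2ccccc2)[S@H+:5][SiH2-:1])cc1>>c1ccc(C(c2ccccc2)[S:5][SiH3:1])cc1`. On the left, S5 carries a diphenylmethyl group, one carbon bearing two phenyl rings, and it also carries H5 and Si1. Beside S5, Si1 has two hydrogens of its own.

The step drawn here, read from left to right, is a shift of a hydrogen from sulfur to silicon in the Lewis adduct of a silylene with a single thiol molecule, the second half of the insertion into the S-H bond, computed in the gas phase.

What stands on each side? On the left you have one molecule with two formal charges in it, a plus on S5 and a minus on Si1. Count the bonds there: three at S5 and three at Si1. H5 is the one hydrogen on S5.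

On the right you again have one molecule, and neither S5 nor Si1 carries a formal charge. Which bond is gone? S5-H5 breaks. Which bond is new? Si1-H5 forms. What does the count say now? You find two bonds at S5 and four at Si1. And the hydrogens? Si1 now has three of them, with the former H5 among them, and S5 has none. The diphenylmethyl group is the one carbon substituent in the drawing, and its carbon is bonded to S5, one atom away from the hydrogen that changes partner.

In this class one molecule becomes another; both reaction energies are differences between the reactant and the product, each at its lowest located minimum, product side less reactant side; the level is B3LYP-D3(BJ)/def2-SVP in the gas phase, for geometries and harmonic frequencies too. A correction of +0.9 kcal/mol leads from this step's reaction energy of -43.6 kcal/mol in electronic energy to -42.7 kcal/mol with zero-point energy. The correction is a change in zero-point energy, the energy that every vibration keeps even at absolute zero: no molecule is gained or lost here, so the correction reflects stiffer or softer vibrations, not more or fewer of them. Whatever the class, over 17,607 computed steps in which one molecule becomes another, the largest with 26 non-hydrogen atoms, the correction has a median of 0.0 kcal/mol, and four in five lie between -0.9 kcal/mol and +1.9 kcal/mol; for any such step of a class not counted here the rule by the count of molecules lets the electronic reaction energy stand as the estimate; margin 1.9 kcal/mol. Counting this class alone, 141 steps give a median correction of +0.8 kcal/mol, four in five between +0.7 kcal/mol and +1.0 kcal/mol; this step's own correction lies inside that range. To estimate the reaction energy with zero-point energy of a further step of this class, add 0.8 kcal/mol to its electronic reaction energy and allow a margin of 0.2 kcal/mol (how far that range reaches from its median: at least four in five of the counted steps stay within that margin); neither margin says how accurate a reaction energy is at this level: each measures the spread of the correction. Here the rule by the count of molecules leaves -43.6 kcal/mol as it stands, and the calculation gives -42.7 kcal/mol: a gap of 0.9 kcal/mol, inside that rule's margin of 1.9 kcal/mol. The class's rule yields -43.6 kcal/mol plus 0.8 kcal/mol, that is -42.8 kcal/mol, and leaves 0.1 kcal/mol to the computed -42.7 kcal/mol: inside the class's margin of 0.2 kcal/mol; on this step the class's rule is the closer of the two.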